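On the drawing, `C[CH2:8][OH:1].Clc1ccc([C:3](C2CC2)=[O:9])cc1>>C[CH:8]=[O:1].Clc1ccc([C@@H:3](C2CC2)[OH:9])cc1`, C3 carries a cyclopropyl ring and a chlorophenyl ring, with the chlorine para to C3, and is double-bonded to O9, while C8 carries a methyl group, H8 and O1, and H1 is bonded to O1. Two bonds must form, H8-C3 and H1-O9, and two must break, H8-C8 and O1-H1. On the drawn sides C3-O9 drops to a single bond and C8-O1 rises to a double bond. As drawn, from left to right, this step is an uncatalysed transfer of two hydrogens from an alcohol to a carbonyl group.

The forecaster reasoned that H1 would move cheaply between the two oxygens. It thought that moving H8 from C8 to C3 would be the hard part. The forecaster argued that the aryl and cyclopropyl groups on C3 would make that carbon a reluctant acceptor of the hydride. From the structures one would expect O1-H1 to change before H8-C3. As H1 shifted toward O9, O1 should take on alkoxide character and loosen H8-C8. The forecaster concluded that the saddle point would be late, with O1-H1 largely transferred and H8-C3 only partly made. It expected one stage and no intermediate. The forecaster judged that the cost of moving H8 would fix the height of the barrier.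

Now to the calculation. Here the level is B3LYP-D3(BJ)/def2-SVP in the gas phase, energies are told in electronic energy and a barrier is measured from the complex of the two partners, save where something else is named. The bond orders are of Wiberg's kind, in the IAO basis and the charges are IAO charges. The atoms to watch along the way are H1 and H8. 27% into the stretch of the path in which the bonds change, the electronic energy at B3LYP-D3(BJ)/def2-SVP in the gas phase stands at 19.7 kcal/mol above the complex of the two partners; H8-C3 is 1.68 Å long (bond order 0.11), H1-O9 is 1.47 Å long (0.17), H8-C8 is 1.12 Å long (0.82), O1-H1 is 0.99 Å long (0.70).

Where does the transition state lie? The transition state comes at 49% of the stretch of the path in which the bonds change. How far have the four bonds come there? 49% into the stretch of the path in which the bonds change, the electronic energy at B3LYP-D3(BJ)/def2-SVP in the gas phase stands at 34.4 kcal/mol above the complex of the two partners; H8-C3 is 1.35 Å long (bond order 0.45), H1-O9 is 1.15 Å long (0.49), H8-C8 is 1.34 Å long (0.46), O1-H1 is 1.24 Å long (0.39). What of the two bonds to H1? At the transition state, H1-O9 and O1-H1 are about equally far along. And the two bonds to H8? H8-C8 and H8-C3 are about equally far along at the transition state. On the position of the saddle point, the blind forecast that the transition state would be late does not hold: early or late is judged here by the bond orders: on average the four forming and breaking bonds have come 54% of their way at the transition state (early under 40%, late over 60%), which makes it central; the place on the way, in per cent of the stretch, is a second measure.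

How high is the climb? The calculation gives a barrier of 38.4 kcal/mol above the complex of the two partners, in electronic energy at ωB97M-V/def2-TZVP//B3LYP-D3(BJ)/def2-SVP in the gas phase. Alongside it stands a barrier of 34.4 kcal/mol above the complex of the two partners, in electronic energy at B3LYP-D3(BJ)/def2-SVP in the gas phase. The blind forecast of 40.0 kcal/mol for the barrier in electronic energy above the complex of the two partners at B3LYP-D3(BJ)/def2-SVP in the gas phase lies 5.6 kcal/mol over the calculated value.

Do the hydrogens move together or one after the other? Along the path H1-O9 and H8-C3 change together. As for the sequence, the blind forecast that O1-H1 would change before H8-C3 along the path stays open: the calculation does not settle it. The forecast that the path would run in one stage holds: along the path the bonds change in one stage.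

Next look at H8-C8 and O1-H1. 99% into the stretch of the path in which the bonds change, the electronic energy at B3LYP-D3(BJ)/def2-SVP in the gas phase stands at 20.9 kcal/mol above the complex of the two partners; H8-C3 is 1.11 Å long (bond order 0.85), H1-O9 is 0.98 Å long (0.77), H8-C8 is 1.81 Å long (0.07), O1-H1 is 1.68 Å long (0.10). At 99% of that stretch the path is not yet at its end: the energy there lies 14.0 kcal/mol above the minimum at the product end of the path. The step carries a 6.9 kcal/mol reaction energy between the minima at the two ends of the path, in electronic energy at B3LYP-D3(BJ)/def2-SVP in the gas phase.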